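How high is the barrier of the step `C=[C:8]=[N:1][CH2:9]N>>C=[C:8]1[NH:1][CH:9]1N`, and what does the top of that barrier look like?

The forecaster pictured C9 as the centre of the event, losing H9 and gaining C8 as a neighbour at one stroke. It reasoned that C9 would pass through something close to a carbocation or a carbene. It also reasoned that the lone pair of the amino group on C9 would donate into the emptying orbital there as H9 departed. That help should soften what would otherwise be a very costly hydrogen shift from a plain carbon. The forecaster argued that a three-membered ring still had to be built from an open chain and that the hydrogen still had to pass from carbon to nitrogen through a tight four-centre arrangement. It reasoned that both costs would go into the barrier and that the step would run uphill. Because the product would be the less stable side, the forecaster concluded that the transition state should resemble it and be late. It expected the new bond C9-C8 to stand close to its final length. It also expected C9-H9 to be clearly stretched, with H9 already leaning toward N1.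

The drawn structures fix what must change. C9-C8 forms, N1-H9 forms and C9-H9 breaks, while N1-C8 drops to a single bond. C8, N1 and C9 make up the three-membered ring of the product, the amino group stays on C9 and the methylene end stays on C8.

Now the height of the barrier. Barriers are counted from the minimum at the reactant end of the path; unless something else is named they are given in electronic energy, in the gas phase, at ωB97M-V/def2-TZVP//B3LYP-D3(BJ)/def2-SVP. In the calculation, the barrier in electronic energy above the minimum at the reactant end of the path in the gas phase, always with the saddle point and the minima on both sides as optimised at B3LYP-D3(BJ)/def2-SVP, comes to 69.9 kcal/mol at B3LYP-D3(BJ)/def2-SVP, 69.4 kcal/mol at M06-2X/def2-TZVP and 68.0 kcal/mol at ωB97M-V/def2-TZVP. The blind forecast of 55.0 kcal/mol for the barrier in electronic energy above the minimum at the reactant end of the path at ωB97M-V/def2-TZVP//B3LYP-D3(BJ)/def2-SVP in the gas phase was 13.0 kcal/mol too low. The energy of the whole step comes next, and the calculation puts it at a reaction energy of 13.2 kcal/mol in electronic energy between the minima at the two ends of the path at ωB97M-V/def2-TZVP//B3LYP-D3(BJ)/def2-SVP in the gas phase.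

Now the geometry, one bond at a time. The new ring bond shows a C9-C8 distance of 1.45 Å at the product end of the path and a C9-C8 distance of 1.54 Å at the transition state. The forecast of 1.95 Å for C9-C8 was 0.41 Å too long. The bond to be broken shows a C9-H9 distance of 1.10 Å at the reactant end of the path and a C9-H9 distance of 1.17 Å at the transition state. The forecast of 1.35 Å for C9-H9 was 0.18 Å too long. The bond that the hydrogen makes with nitrogen shows an N1-H9 distance of 1.02 Å at the product end of the path and an N1-H9 distance of 1.48 Å at the transition state.

The motion across the saddle point is the next question. The optimised structure has a single imaginary frequency of 892i cm-1. N1-H9 makes up 86% of the stretching of the three forming and breaking bonds in the imaginary mode, and C9-H9 makes up 11% of the stretching of the three forming and breaking bonds in the imaginary mode.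

The electronic structure of the saddle point remains. The bond orders are of Wiberg's kind, in the IAO basis and the charges are IAO charges, at B3LYP-D3(BJ)/def2-SVP. The three reacting bonds carry a bond order of 0.83 for C9-C8 at the transition state, a bond order of 0.24 for N1-H9 and a bond order of 0.66 for C9-H9, and the old cumulene link has a bond order of 1.42 for N1-C8. The migrating hydrogen carries a charge of 0.15 e on H9 at the reactant end of the path and a charge of 0.25 e on H9 at the transition state. Its new partner N1 carries a charge of -0.26 e on N1 at the reactant end of the path and a charge of -0.31 e on N1 at the transition state.

How far each bond has come can be stated directly. C9-C8 has made 85% of its change in bond order; N1-H9 has made 27% of its change in bond order; C9-H9 has made 29% of its change in bond order. Along the path the bonds change in one stage, and along the path C9-C8 changes before C9-H9. On average the three forming and breaking bonds stand at 47% of their change in bond order at the transition state. The blind forecast that the transition state would be late does not hold: the transition state is central.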